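`O[CH2:1]O.C=[CH:9][N:6](C)O`

Which bonds have to be made and broken among C1, H1, N6 and C9 in `O[CH2:1]O.C=[CH:9][N:6](C)O>>C=[CH:9][CH:1](O)O.C[NH:6]O`? A class here gathers steps in which the same bonds change; in this step a carbon-carbon bond forms, a hydrogen-nitrogen bond forms, a carbon-hydrogen bond breaks and a carbon-nitrogen bond breaks; its fellow members are steps that start from two molecules, from a public data set, recomputed here. The sorting looks at the changing bonds and at which of them share an atom, at nothing beyond in the molecules; the members hold up to 10 non-hydrogen atoms.

What are the two molecules? One, `O[CH2:1]O`, has a single carbon, C1, bearing two hydroxyl groups and two hydrogens, one of them H1. The other, `C=[CH:9][N:6](C)O`, has a nitrogen, N6, bearing a methyl group, a hydroxyl group and a vinyl group. The inner carbon of that vinyl group, C9, is the one bonded to N6; it carries one hydrogen and a double bond to a methylene end. Neither molecule carries a formal charge.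

What does each molecule give up? C1-H1 breaks at the carbon with the two hydroxyl groups, and H1 passes to N6. N6-C9 breaks, parting the vinyl group from the nitrogen.

How are the reacting atoms linked at the saddle point? There C1, H1, N6 and C9 form a ring of four atoms, with H1 linking C1 to N6 and C9 linking N6 to C1.

What is new in the products? C1-C9 forms, and C1 now bears the vinyl group in the place of H1, giving `C=[CH:9][CH:1](O)O`. H1-N6 forms, and N6 now bears the former H1 in the place of the vinyl group, giving `CNO`.

Geometries from B3LYP-D3(BJ)/def2-SVP; on them electronic energies in the gas phase, barriers from the separated molecules.

The barrier of this step: 68.1 kcal/mol at M06-2X/def2-TZVP; 67.7 kcal/mol at ωB97M-V/def2-TZVP; the move, -0.4 kcal/mol. The 130 steps of its class computed alike show 0.0 kcal/mol in the median for that change, eight of ten between -0.9 kcal/mol and +0.5 kcal/mol: this step lies inside that span. A small median move, 0.0 kcal/mol: the allowance is what to mind; what carries over to a next step computed alike is the barrier at M06-2X/def2-TZVP plus the class's median, with an allowance of 0.9 kcal/mol, as an estimate of the barrier at ωB97M-V/def2-TZVP: it held in eight of ten or more of these steps. If nothing is added, this step's barrier at M06-2X/def2-TZVP is 0.4 kcal/mol off the one at ωB97M-V/def2-TZVP; once the median is added the distance is 0.4 kcal/mol (the sum: 68.1 kcal/mol): within the allowance. This step is itself among the 130 steps counted.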